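How high is the barrier for this molecule's step, and what margin do I keep on a further step of the same class?

Start with the groups in the drawing: `C[N@+:3](c1ccc(Cl)cc1)([CH2:5][C:6]#[CH:1])[O-:9]>>C[N:3](c1ccc(Cl)cc1)[O:9][CH:1]=[C:6]=[CH2:5]`. N3 bears a formal positive charge and four different groups: a methyl group, a para-chlorophenyl ring, O9 and the methylene carbon C5. O9 is bound to N3 alone and bears the formal negative charge. C5 links N3 to C6, and C6 shares a triple bond with the terminal carbon C1, which bears one hydrogen.

The step drawn here, read from left to right, is a [2,3] shift of propargylamine N-oxides to O-allenyl hydroxylamines.

Now take the bonds one at a time. C1-O9 forms and C5-N3 breaks. C1-C6 drops to a double bond, and C6-C5 rises to a double bond. What is new in the product is an oxygen bridge from N3 to C1 and an allenyl chain running from C1 through C6 to C5. C1 now bears O9 and one hydrogen, C5 is a terminal methylene, and N3 and O9 are both neutral.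

Both barriers start from the reactant at its lowest located minimum; B3LYP-D3(BJ)/def2-SVP, gas phase, is the level of geometries, harmonic frequencies and energies alike; in this class one molecule passes through the saddle point.

Vibrations keep half a quantum each even at absolute zero: the zero-point energy; its change on the way to the saddle point goes into the barrier.

On this step a correction of -1.7 kcal/mol links the electronic barrier, 12.7 kcal/mol, to the barrier with zero-point energy, 11.0 kcal/mol.

With 36 of the class's steps counted the median correction is -1.7 kcal/mol; four in five range from -1.8 kcal/mol to -1.6 kcal/mol; the step told here lies inside that range.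

Once 1.7 kcal/mol was taken off, the electronic barrier came within the margin, 0.1 kcal/mol, of the barrier with zero-point energy in at least four of five counted steps; estimate a further step likewise.

12.7 kcal/mol less 1.7 kcal/mol leaves 11.0 kcal/mol; computed: 11.0 kcal/mol; the gap, 0.0 kcal/mol, lies inside the margin. B3LYP-D3(BJ)/def2-SVP puts this step's electronic barrier too low: on the same geometries ωB97M-V/def2-TZVP gives 22.7 kcal/mol.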